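`O=[C:2]=[CH:7]Br.CC(C)[CH:6]=[O:5]>>CC(C)[C@@H:6]1[C@@H:7](Br)[C:2](=O)[O:5]1`

`O=[C:2]=[CH:7]Br.C[CH:6]=[O:5]>>C[C@@H:6]1[C@@H:7](Br)[C:2](=O)[O:5]1`

One class holds both reactions shown: taken from left to right as drawn, either one is a [2+2] cycloaddition of a ketene with a carbonyl compound to a beta-lactone.

The single change between the two structures is the group on C6: an isopropyl group in the isopropyl member, a methyl group in the methyl member. The left-hand side of each reaction holds two separate molecules: the ketene, with bromine on C7 and with C2 as its other chain carbon, and the carbonyl compound, with its double bond between C6 and O5. The right-hand side holds one molecule, with a four-membered ring of C2, C7, C6 and O5. Two bonds stand on the right-hand side that the left-hand side lacks: C7-C6 and C2-O5 form. C7-C2 drops to a single bond, and C6-O5 drops to a single bond. On both sides the changed group sits directly on C6, an atom whose bonds change: a carbonyl carbon on the left-hand side, a ring atom between C7 and O5 on the right-hand side.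

Only the level changes; the reaction energies stay electronic and in the gas phase; structures are not part of the comparison: reactants and products are those optimised at B3LYP-D3(BJ)/def2-SVP for both levels; two reaction energies within 1.0 kcal/mol of each other are too close to call; otherwise the more negative one is named as the lower; one definition serves both members: right-hand side less left-hand side, taken between the separate, relaxed molecules of the two sides. At B3LYP-D3(BJ)/def2-SVP, -36.7 kcal/mol is computed as the reaction energy of the isopropyl member, -36.0 kcal/mol as that of the methyl member; the two differ by 0.7 kcal/mol: too close to call. For the reaction energy at ωB97M-V/def2-TZVP the calculation returns -37.7 kcal/mol for the isopropyl member and -36.6 kcal/mol for the methyl member; the two differ by 1.1 kcal/mol, with the isopropyl member the lower. The methyl member's reaction energy less the isopropyl member's equals the energy of an exchange on paper, in which the methyl member's reaction runs forwards and the isopropyl member's backwards. The step from B3LYP-D3(BJ)/def2-SVP to ωB97M-V/def2-TZVP changes the reaction energy of the isopropyl member by -1.0 kcal/mol and that of the methyl member by -0.6 kcal/mol; the difference reads +0.7 kcal/mol at B3LYP-D3(BJ)/def2-SVP and +1.1 kcal/mol at ωB97M-V/def2-TZVP and so changes by 0.4 kcal/mol. The count for this class covers 461 pairs built from 357 reactions: the median shift of a reaction energy is 0.8 kcal/mol in size, the median change of a difference 0.4 kcal/mol; eight in ten differences change by 0.9 kcal/mol or less; of 393 pairs with a lower member at B3LYP-D3(BJ)/def2-SVP, that member is still the lower at ωB97M-V/def2-TZVP in 382, the other one in none, and the call is too close in 11; the pairs counted for the class include this pair. If a pair is a new one of this class, carry the difference at B3LYP-D3(BJ)/def2-SVP over unchanged; eight times out of ten the difference at ωB97M-V/def2-TZVP lies within 0.9 kcal/mol of that; in 382 of the 393 ranked pairs the lower member stays the same; a difference changes by 0.4 kcal/mol in the median, a reaction energy on its own shifts by 0.8 kcal/mol: at least twice as much; agreement between the two settings is counted; the accuracy of either level is a separate matter. This pair's own difference changes by 0.4 kcal/mol between the two settings, within the rule's 0.9 kcal/mol; no ranking can be given at B3LYP-D3(BJ)/def2-SVP; at ωB97M-V/def2-TZVP the isopropyl member is the lower.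

How often such an estimate holds was counted on some computed cases of the class; for further cases it may hold less often.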